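A: In `C[C:5](=O)[C@:4]1(C)[CH:3]=[CH:9][C:6](c2ccccn2)=[CH:8]1>>C[C:5](=O)[C@H:3]1[C:4](C)=[CH:8][C:6](c2ccccn2)=[CH:9]1` one bond has to be made and one has to be broken: C5-C3 forms and C5-C4 breaks.

B: Which atom is C5?

A: It is the carbonyl carbon of the acetyl group. On the left of the arrow it is bonded to C4, a ring carbon that also carries a methyl group.

B: And what does the ring look like?

A: It has five carbons. Going round, they are C4, C3, C9, C6 and C8, and C8 closes back onto C4. The double bonds are C3-C9 and C6-C8, and C6 carries the pyridine ring, joined through the pyridine carbon next to nitrogen.

B: So the acetyl group passes from C4 to its ring neighbour C3. What has to happen to the double bonds?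

A: Both of them change places. C4-C8 rises to a double bond and C9-C6 rises to a double bond, while C3-C9 drops to a single bond and C6-C8 drops to a single bond.

B: Does any other group change its carbon?

A: The methyl group remains on C4, the pyridine ring remains on C6, and C3, C8 and C9 each keep their one hydrogen. The ring also keeps its five carbons.

B: What do C3 and C4 look like on the right of the arrow?

A: C3 is now the saturated ring carbon, bonded to C4, C9, C5 and its hydrogen. C4 is now a double-bonded carbon with the methyl group on it.

B: And C6?

A: C6 has one double bond on each side of the arrow, to C8 on the left and to C9 on the right. Each side also has one ring carbon with four different neighbours: C4 on the left and C3 on the right.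

B: How high is the barrier to this acetyl shift?

A: Energies are electronic, at B3LYP-D3(BJ)/def2-SVP; the barrier is counted from the minimum at the reactant end of the path; each number in a solvent rests on single points at the gas-phase geometries and is set against the gas phase; 0.5 kcal/mol or less counts as about the same. The calculation finds a barrier of 22.2 kcal/mol in the gas phase for the shift.

B: In acetonitrile the conductor-like model lowers the barrier by 0.1 kcal/mol and SMD lowers it by 0.3 kcal/mol: both count as about the same as in the gas phase.

A: In toluene the conductor-like model leaves the barrier unchanged to the tenth of a kcal/mol and SMD lowers it by 0.1 kcal/mol: both count as about the same as in the gas phase.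

B: Acetonitrile and toluene leave the barrier about where the other does, 0.1 kcal/mol apart, both in the conductor-like model.

A: The charges are IAO charges.

B: The labelled atoms are the carbonyl carbon C5 and the ring carbons C3, C4, C6, C8 and C9; at them C5-C3 forms, C5-C4 breaks, C4-C8 and C9-C6 rise to double bonds, and C3-C9 and C6-C8 drop to single bonds.

A: The labelled atoms bear about as much charge, whatever its sign, at the transition state as at the reactant end of the path. Of every 100 steps computed alike whose labelled atoms bear about as much charge, signs aside, at the transition state, acetonitrile in the conductor-like model lowers the barrier in 46, leaves it about the same in 36 and raises it in 18: this step is one of the 36 with about the same barrier; in SMD acetonitrile leaves this step's barrier about the same.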